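`C[N:1]([SiH3:9])[CH:8]=[O:4]>>C/[N:1]=[CH:8]/[O:4][SiH3:9]`

`COc1cccc([C:8](=[O:4])[N:1](C)[SiH3:9])c1>>COc1cccc(/[C:8]([O:4][SiH3:9])=[N:1]\C)c1`

Read from left to right, both reactions drawn here are of one class: each is a 1,3-shift of a silyl group from nitrogen to oxygen.

Both reactions share one reacting core. In each reactant, N1 bears a methyl group and the silyl group, whose silicon is Si9, and N1 is bonded to the carbonyl carbon C8, which carries O4 as a double-bonded oxygen. The hydrogen member starts from a formamide, where C8 bears a hydrogen atom; the 3-methoxyphenyl member starts from a benzamide, where C8 bears a benzene ring with a methoxy group meta to the ring carbon joined to C8. In both reactions the Si9-O4 bond forms and the Si9-N1 bond breaks. In the same step N1-C8 rises to a double bond and C8-O4 drops to a single bond. The one group that is changed is the substituent on C8: hydrogen in the hydrogen member, 3-methoxyphenyl in the 3-methoxyphenyl member. C8 gains no bond to a new atom and loses none, and it stands directly next to N1 and O4, the two atoms between which Si9 changes place. Each product is a silyl imidate, with Si9 on O4, a double bond between C8 and N1, and the methyl group still on N1.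

The energies in both media rest on the geometries optimised in the gas phase; either member's barrier starts from the reactant at its lowest located minimum; all barriers here are electronic energies from one level, B3LYP-D3(BJ)/def2-SVP; gaps of 1.0 kcal/mol or less are left uncalled. In the gas phase the calculation gives 16.5 kcal/mol for the hydrogen member and 11.2 kcal/mol for the 3-methoxyphenyl member: the 3-methoxyphenyl member has the lower barrier, by 5.3 kcal/mol. The barriers in a conductor-like polarizable continuum model of toluene are 16.7 kcal/mol for the hydrogen member and 11.5 kcal/mol for the 3-methoxyphenyl member, a gap of 5.2 kcal/mol with the 3-methoxyphenyl member as the lower. Between the gas phase and the conductor-like model of toluene the two barriers move by +0.2 kcal/mol (the hydrogen member) and +0.3 kcal/mol (the 3-methoxyphenyl member); the gap between the two, counted as the 3-methoxyphenyl member's barrier less the hydrogen member's, changes from -5.3 kcal/mol to -5.2 kcal/mol, by 0.1 kcal/mol. Taking the counted pairs of the class together, 244 pairs of 171 reactions, the sizes of the moves have these medians: 0.4 kcal/mol for a barrier, 0.1 kcal/mol for a gap; for eight of ten gaps the move is 0.3 kcal/mol or less; among the 162 pairs with a called gap in the gas phase the order is the same in the conductor-like model of toluene for 155, the other way round for none and too close to call for 7; this pair is one of those counted. When a further pair of the class is taken up, take the gap in the gas phase as the estimate of the gap in the conductor-like model of toluene, usually to within 0.3 kcal/mol; a barrier by itself moves by 0.4 kcal/mol in the median, at least twice as far as a gap (0.1 kcal/mol); how true the continuum model is lies outside these numbers. This pair's gap moves by 0.1 kcal/mol, within the allowance of 0.3 kcal/mol; the order of the two holds, with the 3-methoxyphenyl member the lower in the gas phase as in the conductor-like model of toluene.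

How often such an estimate holds was counted on some computed cases of the class; for further cases it may hold less often.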